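Where on its path does the saddle point of this step lie, and where does that place the step among the others of its class?

Begin at the reactant end of the path, before any bond has started to change, with the molecule on the left of the reaction as drawn: `Cc1ccc([C:2](=[O:6])/[CH:9]=[C:5](/C(F)(F)F)[O:1][SiH3:4])cc1>>Cc1ccc(/[C:2]([O:6][SiH3:4])=[CH:9]/[C:5](C(F)(F)F)=[O:1])cc1`.

The step drawn here, read from left to right, is a 1,5-shift of a silyl group between the two oxygens of a silyl enol ether of a 1,3-dicarbonyl compound.

The reactant is a silyl enol ether. O1 carries the silyl group through the O1-Si4 bond, and Si4 bears three hydrogens besides. O1 is joined to C5, which also carries a trifluoromethyl group and stands in a double bond to C9. C9 bears one hydrogen and is joined by a single bond to C2. C2 is a carbonyl carbon: it stands in a double bond to O6 and carries a benzene ring, and that ring has a methyl group para to C2. The chain O6, C2, C9, C5, O1 therefore links the two oxygens, with the silyl group at the O1 end and a bare carbonyl oxygen at the O6 end.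

The product is the isomer with the silyl group at the other end of that chain. Its C2 is now the enol ether carbon, bearing O6, the silyl group on O6, and the same methyl-substituted benzene ring. Its C5 is now a ketone carbon, bearing the trifluoromethyl group.

Six bonds take part. The new bond O6-Si4 forms, and O1-Si4 breaks. C2-C9 rises to a double bond, and C5-O1 rises to a double bond. O6-C2 drops to a single bond, and C9-C5 drops to a single bond. One hydrogen on C9 and all three hydrogens on Si4 stay where they are, and the carbon skeleton stays joined in the same order. The two oxygens between which Si4 passes differ in what stands next to them: the carbon of O6 carries the benzene ring, and the carbon of O1 carries the trifluoromethyl group.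

At B3LYP-D3(BJ)/def2-SVP in the gas phase: electronic energies, counted from the minimum at the reactant end of the path; a bond's progress is the share made of its change in Wiberg bond order between the path's two ends.

5.8 kcal/mol is the barrier, +0.7 kcal/mol the reaction energy.

The saddle point has O6-Si4 at 1.91 Å (bond order 0.47) and O1-Si4 at 1.90 Å (bond order 0.46).

On the mean the two forming and breaking bonds have come 50% of their way at the saddle point; the 31 steps of its class computed alike show a median of 50%, eight of ten between 49% and 50%: this step lies at the upper edge of that span, within a point of its end.

Cut in two at their median reaction energy, +0.7 kcal/mol, these steps stand so: the less uphill half has its saddle points at a median of 49%, the other half at 50%: within a point of each other: in this class the two halves do not part; this step is of the less uphill half.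

Three classes, computed alike and ordered by their median reaction energies, each with that median and, behind it, the median of how far the bonds have come at its saddle points: a retro-Diels-Alder loss of dinitrogen from the bicyclic adduct of an azine and an alkene, 214 steps: -35.3 kcal/mol, 39%; a 1,3-dipolar cycloaddition of a diazo compound to an imine, 60 steps: -14.4 kcal/mol, 38%; this step's class, 31 steps: +0.7 kcal/mol, 50%.

A next step of this step's class has one point to allow for around the class's median: eight of ten or more of its steps keep within that.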